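`C[C:2]#[CH:3].FC(F)(F)c1ccc([S:8][OH:1])cc1`

The question is what the barrier of this step amounts to, and from which zero, at which level and in which medium that number is quoted. C2 carries a methyl group and is triply bonded to C3, which carries one hydrogen. In the other molecule S8 carries an aromatic ring with a trifluoromethyl group at the position opposite, and it also carries O1, which bears H1. As drawn, the reaction is `C[C:2]#[CH:3].FC(F)(F)c1ccc([S:8][OH:1])cc1>>C[C:2](=[CH2:3])[S@:8](c1ccc(C(F)(F)F)cc1)=[O:1]`. As drawn, from left to right, this step is a syn addition of a sulfenic acid to an alkyne over five centres, giving the vinyl sulfoxide. Two bonds form and one breaks in the same step: C3-H1 forms, C2-S8 forms and O1-H1 breaks. C3-C2 is drawn triple on the left and double on the right, and the sulfur-oxygen bond is drawn single on the left and double on the right.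

How high is the saddle point of this step, and counted from where? Barriers are counted from the separated molecules; unless something else is named they are given in electronic energy, in the gas phase, at ωB97M-V/def2-TZVP//B3LYP-D3(BJ)/def2-SVP. On that count the calculation finds a 13.5 kcal/mol barrier at ωB97M-V/def2-TZVP//B3LYP-D3(BJ)/def2-SVP in the gas phase, in electronic energy, above the separated molecules. The two molecules also have a complex at the reactant end of the path, and that minimum is a starting point of its own. From there the step has a 21.5 kcal/mol barrier at ωB97M-V/def2-TZVP//B3LYP-D3(BJ)/def2-SVP in the gas phase, in electronic energy, above the complex of the two partners.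

How far apart do the two zeros lie at the level of the geometry? Counted from the complex of the two partners the barrier in electronic energy at B3LYP-D3(BJ)/def2-SVP in the gas phase is 10.2 kcal/mol higher than counted from the separated molecules. One caution: in a basis of this size each partner borrows the other's basis functions once the two are close, which lowers the complex and the transition state by a few kcal/mol against the separated molecules (basis-set superposition).

What do the other levels make of these structures? Level after level on the same structures (the saddle point and the minima on both sides, from B3LYP-D3(BJ)/def2-SVP), the barrier in electronic energy above the separated molecules in the gas phase reads 7.3 kcal/mol at B3LYP-D3(BJ)/def2-SVP, 8.6 kcal/mol at B3LYP-D3(BJ)/def2-TZVP, 14.6 kcal/mol at M06-2X/def2-TZVP, 13.1 kcal/mol at ωB97X-D/def2-TZVP and 13.5 kcal/mol at ωB97M-V/def2-TZVP. The shifts against the geometry's own level come next. With B3LYP-D3(BJ)/def2-SVP as the reference, B3LYP-D3(BJ)/def2-TZVP//B3LYP-D3(BJ)/def2-SVP gives a barrier, counted from the separated molecules, that is 1.3 kcal/mol higher, in electronic energy in the gas phase. In the same way, with B3LYP-D3(BJ)/def2-SVP as the reference, M06-2X/def2-TZVP//B3LYP-D3(BJ)/def2-SVP gives a barrier, counted from the separated molecules, that is 7.3 kcal/mol higher, in electronic energy in the gas phase. Likewise, with B3LYP-D3(BJ)/def2-SVP as the reference, ωB97X-D/def2-TZVP//B3LYP-D3(BJ)/def2-SVP gives a barrier, counted from the separated molecules, that is 5.8 kcal/mol higher, in electronic energy in the gas phase.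

Last comes the medium, taken at the level of the geometry. Going from the gas phase to a conductor-like polarizable continuum model of acetonitrile at B3LYP-D3(BJ)/def2-SVP, in electronic energy, raises the barrier, counted from the separated molecules, by 3.2 kcal/mol, and going from the gas phase to the SMD (solvation model based on density) continuum model of acetonitrile at B3LYP-D3(BJ)/def2-SVP, in electronic energy, raises the barrier, counted from the separated molecules, by 3.1 kcal/mol. Going from the gas phase to a conductor-like polarizable continuum model of toluene at B3LYP-D3(BJ)/def2-SVP, in electronic energy, raises the barrier, counted from the separated molecules, by 1.9 kcal/mol, and going from the gas phase to the SMD (solvation model based on density) continuum model of toluene at B3LYP-D3(BJ)/def2-SVP, in electronic energy, raises the barrier, counted from the separated molecules, by 1.8 kcal/mol.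

Where does the step lead? It ends at the vinyl sulfoxide `[CH2:3]=[C:2](C)[S@@:8](=[O:1])c1ccc(C(F)(F)F)cc1`, with S8 on C2 and the former H1 on C3. The path has a reaction energy of -13.2 kcal/mol at B3LYP-D3(BJ)/def2-SVP in the gas phase, in electronic energy, between the minima at the two ends of the path. It also has a reaction energy of -19.9 kcal/mol at ωB97M-V/def2-TZVP//B3LYP-D3(BJ)/def2-SVP in the gas phase, in electronic energy, between the minima at the two ends of the path.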